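`O=C1O[CH2:4][CH2:7][NH:9]1`

What has to be made and broken at C4-H7, C7-H7, C7-C4 and N9-C7 in `O=C1O[CH2:4][CH2:7][NH:9]1>>O=C(O[CH3:4])[NH+:9]=[CH-:7]`? The bonds that change in this step: a carbon-hydrogen bond forms, a carbon-carbon bond breaks, a carbon-hydrogen bond breaks and a carbon-nitrogen single bond becomes a double bond; the members of its class, steps that start from one molecule, drawn from two public data sets and recomputed here, share this pattern. Membership goes by the changing bonds and by which of them share an atom, not by what else the molecule bears; the largest member has 10 non-hydrogen atoms.

What are you looking at on the left? A cyclic carbamate, a five-membered ring of the carbonyl carbon, the ring oxygen, C4, C7 and N9. C4 is a methylene carbon on the ring oxygen, and C7 is a methylene carbon on N9, with H7 as one of its two hydrogens. N9 bears one hydrogen and is bonded to the carbonyl carbon. Where does the ring open? At C7-C4, which breaks. Which atom changes its partner? H7: C7-H7 breaks and C4-H7 forms. N9-C7 rises to a double bond. At the saddle point C4, C7 and H7 form a three-membered ring, and N9 lies outside it. And on the right? An open chain, in which C4 is a methyl group on the oxygen and C7 is a terminal carbon with one hydrogen, double-bonded to N9, carrying a formal negative charge while N9 carries a formal positive charge.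

Geometries from B3LYP-D3(BJ)/def2-SVP; on them electronic energies in the gas phase, barriers from the minimum at the reactant end of the path. Between M06-2X/def2-TZVP and ωB97M-V/def2-TZVP this step's barrier moves by -0.6 kcal/mol: from 94.2 kcal/mol to 93.6 kcal/mol. Its class, 94 steps computed alike, has a median of -0.3 kcal/mol for that change, with eight of ten from -1.1 kcal/mol to +1.1 kcal/mol: this step lies inside that span. In the median the class hardly moves, by -0.3 kcal/mol: what matters is the allowance; the barrier at ωB97M-V/def2-TZVP of a next step computed alike is estimated by its barrier at M06-2X/def2-TZVP with the class's median added, give or take 1.4 kcal/mol: in the class itself that held for eight of ten or more of the steps. With nothing added this step's barriers at M06-2X/def2-TZVP and at ωB97M-V/def2-TZVP lie 0.6 kcal/mol apart; the sum with the median, 93.9 kcal/mol, is 0.3 kcal/mol off, within the allowance. This step is one of the 94 steps counted.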